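Bonds to make and break, read off `C[Se@@:1](=[O:6])[CH2:2][CH2:7]C(F)(F)F>>C[Se:1][OH:6].FC(F)(F)[CH:7]=[CH2:2]`: H7-O6 has to form, H7-C7 and C2-Se1 have to break. As drawn, from left to right, this step is a selenoxide syn elimination. One reactant, two products.

Reactant first, `C[Se@@:1](=[O:6])[CH2:2][CH2:7]C(F)(F)F`. As drawn, Se1 carries three groups: a methyl group, O6 through a double bond, and the methylene carbon C2. The selenium is drawn as a stereocentre. C2 is joined to C7, another methylene carbon, and C7 bears the trifluoromethyl group and two hydrogens. H7 is one of these two hydrogens; its partner has no label and stays on C7. The three fluorines all sit on the one carbon attached to C7. That carbon keeps all its bonds, and so does the methyl carbon on Se1. No atom carries a formal charge as drawn.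

O6 and H7 belong to the same molecule, with O6 on Se1 and H7 on C7, and C7 is bonded to C2 and C2 to Se1. At the saddle point these reacting atoms, Se1, O6, H7, C7 and C2, form a ring of five atoms.

Two order changes go with the three bonds above: C7-C2 rises to a double bond and Se1-O6 drops to a single bond. One product is `C[Se:1][OH:6]`, where O6 now bears the former H7 and Se1 has lost its bond to C2. The other is `[CH2:2]=[CH:7]C(F)(F)F`, with a methylene end at C2 and the new double bond to C7, which bears the trifluoromethyl group and one hydrogen.

On geometries from B3LYP-D3(BJ)/def2-SVP throughout: electronic energies in the gas phase, with barriers from the reactant at its lowest located minimum. +0.1 kcal/mol: by so much this step's barrier moves from B3LYP/def2-SVP, 15.6 kcal/mol, to B3LYP-D3(BJ)/def2-SVP, 15.7 kcal/mol. In its class, 35 steps computed alike, the same change comes to +0.6 kcal/mol in the median and to between -0.1 kcal/mol and +0.9 kcal/mol in eight of ten: this step lies inside that span. Add the class's median to a barrier at B3LYP/def2-SVP: in eight of ten or more of these steps the sum lay within 0.7 kcal/mol of the barrier at B3LYP-D3(BJ)/def2-SVP; on a next step of the class allow for as much. For this step the sum is 16.2 kcal/mol and the barrier at B3LYP-D3(BJ)/def2-SVP 15.7 kcal/mol: 0.5 kcal/mol apart, within the allowance; without the median added the miss is 0.1 kcal/mol; this step is itself among the 35 steps counted.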